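`C[CH:6]1C[C:5](O)=[N:9][C:8]1=O`

The ring of atoms in which the bonds change is the ring of four atoms C5, C6, C8 and N9 at the saddle point of this reaction: `C[CH:6]1C[C:5](O)=[N:9][C:8]1=O>>C[CH:6]1C[C:5]1(O)[N:9]=[C:8]=O`. In this step, as in every member of its class, a carbon-carbon bond forms, a carbon-carbon bond breaks, a carbon-nitrogen single bond becomes a double bond and a carbon-nitrogen double bond becomes a single bond; the members are steps that start from one molecule, all from two public data sets and recomputed here. The class takes in which changing bonds share an atom and leaves out all else in a structure; in size the members go up to 10 non-hydrogen atoms. The reactant `C[CH:6]1C[C:5](O)=[N:9][C:8]1=O` is a five-membered ring of four carbons and one nitrogen. In ring order, C5 is joined by a double bond to N9, N9 by a single bond to C8, C8 to C6, C6 to an unlabelled methylene carbon, and that methylene carbon back to C5. C5 bears a hydroxyl group. C8 bears a doubly bonded oxygen, which makes it a ring carbonyl carbon. C6 bears a methyl group and one hydrogen. In the step, the new bond C6-C5 forms and C6-C8 breaks. C8-N9 rises to a double bond, and C5-N9 drops to a single bond. The product `C[CH:6]1C[C:5]1(O)[N:9]=[C:8]=O` has a new three-membered carbon ring made of C5, C6 and the methylene carbon. C5 now bears the hydroxyl group and N9, and N9 is the nitrogen of an open isocyanate group, with C8 doubly bonded to both N9 and its oxygen. The two barriers told here count from the minimum at the reactant end of the path; in this class one molecule passes through the saddle point; all at B3LYP-D3(BJ)/def2-SVP in the gas phase, the geometries and harmonic frequencies too. A barrier with zero-point energy is the electronic barrier plus the change in the energy that vibrations retain at absolute zero. This step's barrier goes from 71.2 kcal/mol in electronic energy to 68.6 kcal/mol with zero-point energy: by -2.6 kcal/mol. Among 139 steps of this class the correction runs from -3.7 kcal/mol to -1.7 kcal/mol in four cases of five, with -2.6 kcal/mol as its median; the step told here lies inside that range. A margin of 1.1 kcal/mol around the electronic barrier less 2.6 kcal/mol took in at least four in five of these steps: keep it for a further step. For this step the median correction gives 68.6 kcal/mol, the computed barrier 68.6 kcal/mol: a gap of 0.0 kcal/mol, inside the margin.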